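I start with what is drawn. The anion `[SH-:7]` is a sulfur with one hydrogen and a negative charge. The bromide `C[CH:4](C)[CH2:8][Br:5]` has a methylene carbon, C8, that carries Br5. Next to it sits C4, which bears two methyl groups and one hydrogen, H4. The products are `S`, `C=C(C)C` and `[Br-]`.

I read the changes off the drawing. S7-H4 forms. H4-C4 breaks. C8-Br5 breaks. C4-C8 rises to a double bond. The shape of the transition state is anti. That is the step.

Now the question. How high is the barrier? And which barrier do I mean? In which kind of energy, and counted from where? I fix a convention and go on from there: unless something else is named, an energy here is an electronic energy at ωB97M-V/def2-TZVP on geometries from B3LYP-D3(BJ)/ma-def2-SVP (with p functions on hydrogen) in a conductor-like polarizable continuum model of acetonitrile, and a barrier is counted from the separated molecules; the geometries were optimised in that medium too.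

On that footing the saddle point shows a barrier in electronic energy above the separated molecules at ωB97M-V/def2-TZVP//B3LYP-D3(BJ)/ma-def2-SVP (with p functions on hydrogen) in a conductor-like polarizable continuum model of acetonitrile that comes to 20.8 kcal/mol. That is my reference.

Next, the kind of energy. I take the vibrations in. The computed result is a barrier in electronic energy with zero-point energy above the separated molecules at ωB97M-V/def2-TZVP//B3LYP-D3(BJ)/ma-def2-SVP (with p functions on hydrogen) in a conductor-like polarizable continuum model of acetonitrile that comes to 17.5 kcal/mol. I move on to enthalpy and find a barrier in enthalpy above the separated molecules at ωB97M-V/def2-TZVP//B3LYP-D3(BJ)/ma-def2-SVP (with p functions on hydrogen) in a conductor-like polarizable continuum model of acetonitrile that comes to 17.6 kcal/mol.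

One kind is left. With all modes harmonic, the calculation gives a barrier in free energy (harmonic, 1 atm) above the separated molecules at ωB97M-V/def2-TZVP//B3LYP-D3(BJ)/ma-def2-SVP (with p functions on hydrogen) in a conductor-like polarizable continuum model of acetonitrile that comes to 24.5 kcal/mol. The free energy of activation is the difference in free energy between the transition state and the chosen starting point, and it is the quantity that enters the rate constant. What does the treatment of the low modes do? With it I get a barrier in free energy (low modes after Grimme, 1 atm) above the separated molecules at ωB97M-V/def2-TZVP//B3LYP-D3(BJ)/ma-def2-SVP (with p functions on hydrogen) in a conductor-like polarizable continuum model of acetonitrile that comes to 25.5 kcal/mol.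

What about the standard state? I go back to the harmonic treatment and change only that, which leaves a barrier in free energy (harmonic, 1 M) above the separated molecules at ωB97M-V/def2-TZVP//B3LYP-D3(BJ)/ma-def2-SVP (with p functions on hydrogen) in a conductor-like polarizable continuum model of acetonitrile that comes to 22.6 kcal/mol. With both changes made, the saddle point has a barrier in free energy (low modes after Grimme, 1 M) above the separated molecules at ωB97M-V/def2-TZVP//B3LYP-D3(BJ)/ma-def2-SVP (with p functions on hydrogen) in a conductor-like polarizable continuum model of acetonitrile that comes to 23.6 kcal/mol.

Same saddle point throughout. Several numbers. I keep each with its name.

Now the starting point of the count. Two partners meet here. From where else can I count? I move only the zero, and the optimised structures yield a barrier in electronic energy above the complex of the two partners at ωB97M-V/def2-TZVP//B3LYP-D3(BJ)/ma-def2-SVP (with p functions on hydrogen) in a conductor-like polarizable continuum model of acetonitrile that comes to 23.0 kcal/mol.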